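In `C[CH2:4][OH:3].Brc1ccc([N:5]=[CH2:6])cc1>>C[CH:4]=[O:3].Brc1ccc([NH:5][CH3:6])cc1` the bonds to be made are H4-C6 and H3-N5, and the bonds to be broken are H4-C4 and O3-H3. Read from the structures, `C[CH2:4][OH:3]` gives up H3 from its oxygen O3 and H4 from its carbon C4, while `[CH2:6]=[N:5]c1ccc(Br)cc1` takes the former H3 on N5 and the former H4 on C6. C4-O3 rises to a double bond and C6-N5 drops to a single bond. The bromine-bearing ring on N5 keeps its bonds as drawn. The step drawn here, read from left to right, is an uncatalysed transfer of two hydrogens from an alcohol to an imine.

How high is the saddle point between these two ends? Above which zero is that height to be read: the two molecules apart, or the two held in their complex? And what becomes of the number when the same geometries are taken to other levels? One saddle point stands behind every value in this discussion, and each value has to be kept with its own starting point.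

Throughout, energies are given in electronic energy at ωB97M-V/def2-TZVP//B3LYP-D3(BJ)/def2-SVP in the gas phase and a barrier is counted from the separated molecules, unless something else is named. For the transfer of the two hydrogens, the calculation finds a barrier of 27.2 kcal/mol above the separated molecules, in electronic energy at ωB97M-V/def2-TZVP//B3LYP-D3(BJ)/def2-SVP in the gas phase.

Once the two partners have met, the same saddle point carries a barrier of 34.0 kcal/mol above the complex of the two partners, in electronic energy at ωB97M-V/def2-TZVP//B3LYP-D3(BJ)/def2-SVP in the gas phase. How far apart do the two zeros lie? Counted from the complex of the two partners the barrier in electronic energy at B3LYP-D3(BJ)/def2-SVP in the gas phase is 11.9 kcal/mol higher than counted from the separated molecules. One caution: in a basis of this size each partner borrows the other's basis functions once the two are close, which lowers the complex and the transition state by a few kcal/mol against the separated molecules (basis-set superposition).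

The level of theory is the other matter open here. What do the other levels make of the same structures? On the geometries optimised at B3LYP-D3(BJ)/def2-SVP, the saddle point's and those of the minima on both sides, the barrier in electronic energy above the separated molecules in the gas phase comes to 15.8 kcal/mol at B3LYP-D3(BJ)/def2-SVP, 23.9 kcal/mol at B3LYP/6-31G(d), 27.1 kcal/mol at M06-2X/def2-TZVP, 20.0 kcal/mol at ωB97X-D/def2-SVP and 27.2 kcal/mol at ωB97M-V/def2-TZVP.

Each of these values can also be set against the level of the geometries. With B3LYP-D3(BJ)/def2-SVP as the reference, B3LYP/6-31G(d)//B3LYP-D3(BJ)/def2-SVP gives a barrier, counted from the separated molecules, that is 8.1 kcal/mol higher, in electronic energy in the gas phase. The second comparison runs the same way: with B3LYP-D3(BJ)/def2-SVP as the reference, M06-2X/def2-TZVP//B3LYP-D3(BJ)/def2-SVP gives a barrier, counted from the separated molecules, that is 11.3 kcal/mol higher, in electronic energy in the gas phase. The third completes the set: with B3LYP-D3(BJ)/def2-SVP as the reference, ωB97X-D/def2-SVP//B3LYP-D3(BJ)/def2-SVP gives a barrier, counted from the separated molecules, that is 4.2 kcal/mol higher, in electronic energy in the gas phase.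

Beyond the saddle point stand `CC=O` and `CNc1ccc(Br)cc1`. The step has a reaction energy of -12.0 kcal/mol between the minima at the two ends of the path, in electronic energy at ωB97M-V/def2-TZVP//B3LYP-D3(BJ)/def2-SVP in the gas phase. The path shows a reaction energy of -12.8 kcal/mol between the minima at the two ends of the path, in electronic energy at B3LYP-D3(BJ)/def2-SVP in the gas phase.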